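I start with what the forecaster had. It had the structures, the bonds that change, the level and the medium. It had no number from any calculation. So I read the drawing first, as it did. The step is `CC(=O)OC[C:9]1([C:6](C)=O)[CH:5]=[CH:2][CH:8]=[CH:3]1>>CC(=O)OC[C:9]1=[CH:3][CH:8]=[CH:2][C@H:5]1[C:6](C)=O`.

The ring has five carbons. C9 is its saturated carbon in the reactant. C9 bears two groups: the acetoxymethyl group and the acetyl group, joined through C6. C5 and C3 are its neighbours in the ring. Reading across the arrow, C6-C9 breaks and C6-C5 forms. C9-C3 rises to a double bond, and C2-C8 rises to a double bond. C5-C2 drops to a single bond, and C8-C3 drops to a single bond. C5 is the new saturated ring carbon.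

The step drawn here, read from left to right, is a [1,5]-sigmatropic shift of an acyl group around a cyclopentadiene ring.

Now I follow the forecaster. The forecaster reasoned that C6 could bridge C9 and C5 on one face of the ring. It reasoned that the empty carbonyl antibonding orbital would accept electron density from the diene. The forecaster expected a barrier below that of a migrating alkyl group. The forecaster judged the acetoxymethyl group to be a spectator, and mistakenly called it remote, though the group sits directly on C9. It thought the step would be close to neutral, since the acetyl group would go from one saturated ring carbon to another. It concluded that a neutral step with a symmetric bridge would give a central transition state. C6 should stand roughly equidistant from C5 and C9, with C6-C5 a little longer than C6-C9. The forecaster guessed one figure for the barrier and one for each of these two bonds.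

I take the calculation one question at a time. How high is the climb? Here the level is ωB97M-V/def2-TZVP//B3LYP-D3(BJ)/def2-SVP in the gas phase, energies are told in electronic energy and a barrier is measured from the minimum at the reactant end of the path, save where something else is named. One set of structures, the saddle point and the minima on both sides as optimised at B3LYP-D3(BJ)/def2-SVP, gives a barrier in electronic energy above the minimum at the reactant end of the path in the gas phase of 18.0 kcal/mol at B3LYP-D3(BJ)/def2-SVP, 17.8 kcal/mol at B3LYP/6-31G(d), 18.2 kcal/mol at B3LYP-D3(BJ)/6-31G(d), 18.5 kcal/mol at M06-2X/6-31G(d) and 20.5 kcal/mol at ωB97M-V/def2-TZVP. The blind forecast of 23.0 kcal/mol for the barrier in electronic energy above the minimum at the reactant end of the path at ωB97M-V/def2-TZVP//B3LYP-D3(BJ)/def2-SVP in the gas phase came out 2.5 kcal/mol too high.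

What separates the two ends of the path? The calculation has a -3.5 kcal/mol reaction energy at ωB97M-V/def2-TZVP//B3LYP-D3(BJ)/def2-SVP in the gas phase, in electronic energy, between the minima at the two ends of the path. And the route between them? The path runs in one stage.

I go to the forming bond. The finished product has C6-C5 measuring 1.55 Å at the product end of the path. The saddle point has C6-C5 measuring 1.95 Å at the transition state. The forecast of 2.18 Å for C6-C5 came out 0.23 Å too long.

I go to the breaking bond. The optimised reactant has C6-C9 measuring 1.57 Å at the reactant end of the path. The saddle point has C6-C9 measuring 1.95 Å at the transition state. The forecast of 2.12 Å for C6-C9 came out 0.17 Å too long.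

Lengths alone leave me short of a full view, so I turn to bond orders. The charges are IAO charges and the bond orders are of Wiberg's kind, in the IAO basis, at B3LYP-D3(BJ)/def2-SVP. The two bonds to C6 come as C6-C5 with a bond order of 0.39 at the transition state and C6-C9 with a bond order of 0.40. In the ring I read C9-C3 with a bond order of 1.31 and C2-C8 with a bond order of 1.41. Beside them stand C5-C2 with a bond order of 1.37 and C8-C3 with a bond order of 1.45.

How far has each bond to C6 come? C6-C5 has made 41% of its change in bond order. C6-C9 has made 56% of its change in bond order. The step shows a synchronicity of 0.84 at the transition state. On average the two forming and breaking bonds stand at 49% of their change in bond order at the transition state. On the look of the saddle point, the blind forecast that the transition state would be central holds: the transition state is central.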